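`C[Si](C)(C)[C:2](/[CH:8]=[N:6]/C)=[C:3](C)[CH3:5]>>C[Si](C)(C)/[C:2](=[CH:8]/[NH:6]C)[C:3](C)=[CH2:5]`

`C/[N:6]=[CH:8]/[C:2](C1CCC1)=[C:3](C)[CH3:5]>>C[NH:6]/[CH:8]=[C:2](/C1CCC1)[C:3](C)=[CH2:5]`

The two reactions drawn here belong to one class: read from left to right, each is a [1,5] sigmatropic shift of hydrogen from a methyl group, cis to the imine carbon and facing the lone pair of nitrogen, to the nitrogen of a 1-azadiene, giving a dienamine.

The two structures differ in a single group, the one on C2: a trimethylsilyl group in the trimethylsilyl member, a cyclobutyl group in the cyclobutyl member. The trimethylsilyl group is a silicon atom bearing three methyl groups, bonded to C2 through silicon. The cyclobutyl group is a ring of four carbon atoms, bonded through one of them. Each reactant is an imine: N6 carries a methyl group and is doubly bonded to C8, and C8 is joined to C2. C2 is doubly bonded to C3, and C3 carries two methyl groups, one of which contains C5, the carbon that holds H5. In both reactions the H5-N6 bond forms and the H5-C5 bond breaks. In the same step, C5-C3 rises to a double bond, C3-C2 drops to a single bond, C2-C8 rises to a double bond and C8-N6 drops to a single bond. The changed group stands on neither end of the hydrogen transfer: C2 is the middle atom of the chain C5, C3, C2, C8, N6, two bonds from each of C5 and N6. Each product is a dienamine, with N6 bearing the former H5 and a methyl group, C8 doubly bonded to C2, and C3 carrying a methylene end, C5, and the remaining methyl group.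

At 1.0 kcal/mol or less a gap counts as too close to call; no structure is optimised anew in the solvent model: the geometries are the gas-phase ones; the kind of energy and the level stay the same throughout: electronic energy, at B3LYP-D3(BJ)/def2-SVP; a barrier means, for both members, the height above the reactant at its lowest located minimum. In the gas phase one finds a barrier of 22.2 kcal/mol for the trimethylsilyl member and of 23.8 kcal/mol for the cyclobutyl member; between the two lies a gap of 1.6 kcal/mol, the trimethylsilyl member being the lower. In a conductor-like polarizable continuum model of toluene the calculation gives 22.6 kcal/mol for the trimethylsilyl member and 23.9 kcal/mol for the cyclobutyl member; the gap is 1.3 kcal/mol, and the lower barrier is the trimethylsilyl member's. The change from the gas phase to the conductor-like model of toluene moves the trimethylsilyl member's barrier by +0.4 kcal/mol and the cyclobutyl member's by +0.1 kcal/mol; taken as the cyclobutyl member's barrier less the trimethylsilyl member's, the gap is +1.6 kcal/mol in the gas phase and +1.3 kcal/mol in the conductor-like model of toluene, a move of 0.3 kcal/mol. For the 163 pairs counted in this class, which 135 reactions make up, the same change of medium moves a barrier by 0.2 kcal/mol in the median and a pair's gap by 0.2 kcal/mol, sizes without sign; eight of ten gaps move by 0.6 kcal/mol or less; of the 91 pairs with a called gap in the gas phase the order is the same in the conductor-like model of toluene for 86, the other way round for none and too close to call for 5; the class's count takes in this pair too. Should a further pair of this class come up, carry the gap over from the gas phase to the conductor-like model of toluene unchanged and allow 0.6 kcal/mol, which covers eight cases of ten; a barrier's own median move, 0.2 kcal/mol, does not exceed a gap's 0.2 kcal/mol; these numbers are on the change of medium alone, not on how true the continuum model is. This pair's gap moves by 0.3 kcal/mol, within the allowance of 0.6 kcal/mol; and the order stands: the lower barrier is the trimethylsilyl member's in the gas phase and in the conductor-like model of toluene.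

How often such an estimate holds was counted on some computed cases of the class; for further cases it may hold less often.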